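`[H]/N=[CH:1]\[CH:9](O)/[N:2]=[N:7]/C`

A: C9 carries a hydroxyl group and is bonded to C1, the carbon of an imine, and to N2 of an azo unit. N2 is double-bonded to N7, and N7 carries the methyl group. Drawn out, the step is `[H]/N=[CH:1]\[CH:9](O)/[N:2]=[N:7]/C>>[H]/N=[CH:1]\[N:7](C)/[N:2]=[CH:9]/O`.

B: Which bonds change?

A: The new bond C1-N7 forms and C9-C1 breaks. C9-N2 rises to a double bond and N2-N7 drops to a single bond. So C1 moves from C9 to N7 across N2, and the reacting atoms C1, C9, N2 and N7 make a ring of four atoms at the transition state.

B: What would one expect from the structures alone?

A: The forecaster reasoned that such a four-centre shift of a carbon group would be electronically unfavourable. It expected the barrier to reflect that. The forecaster expected the step to run downhill overall. It reasoned that this would pull the transition state toward the middle of the path.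

B: And the sequence of the two bonds?

A: The forecaster thought that C9-C1 would be weaker than the finished C1-N7 bond. It reasoned that the hydroxyl would stabilise C9. It expected C9-C1 to break ahead of the closing of C1-N7. It expected no pause between them, with the path running as a single stage.

B: Then to the path. On what terms do we read it, and where do C1-N7 and C9-C1 stand near the start of the stretch?

A: The level is B3LYP-D3(BJ)/def2-SVP in the gas phase and the energies are given in electronic energy, unless something else is named; a barrier is counted from the minimum at the reactant end of the path. Bond orders are Wiberg bond orders in the IAO basis. Look at C1-N7 and C9-C1: 3% into the stretch of the path in which the bonds change, the electronic energy at B3LYP-D3(BJ)/def2-SVP in the gas phase stands at 30.4 kcal/mol above the minimum at the reactant end of the path; C1-N7 is 2.18 Å long (bond order 0.10), C9-C1 is 1.61 Å long (0.90).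

B: Where does the transition state lie?

A: The transition state lies at 46% of the stretch of the path in which the bonds change.

B: How high is it?

A: The calculation finds a barrier in electronic energy above the minimum at the reactant end of the path at ωB97M-V/def2-TZVP//B3LYP-D3(BJ)/def2-SVP in the gas phase that comes to 69.9 kcal/mol. Beside it stands a barrier in electronic energy above the minimum at the reactant end of the path at B3LYP-D3(BJ)/def2-SVP in the gas phase that comes to 63.7 kcal/mol. The blind forecast of 41.0 kcal/mol for the barrier in electronic energy above the minimum at the reactant end of the path at B3LYP-D3(BJ)/def2-SVP in the gas phase lies 22.7 kcal/mol under the calculated value.

B: And the balance of bond change at that saddle point?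

A: For that balance, the blind forecast that the transition state would be central holds: the two forming and breaking bonds have made 51% of their change in bond order at the transition state, on average: by that measure (under 40% early, over 60% late) it is central; where it lies on the way, in per cent of the stretch, is another measure.

B: In what order do C1-N7 and C9-C1 change?

A: At the transition state, C1-N7 and C9-C1 are about equally far along. C1-N7 is half changed at 45% of the stretch of the path in which the bonds change, and C9-C1 is half changed at 45% of that stretch. The blind forecast that C9-C1 would change before C1-N7 along the path stays open: the calculation does not settle it. The shape of the path: the forecast that the path would run in one stage holds: the path runs in one stage.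

B: Past the saddle point, where do C1-N7 and C9-C1 stand?

A: 49% into the stretch of the path in which the bonds change, the electronic energy at B3LYP-D3(BJ)/def2-SVP in the gas phase stands at 63.0 kcal/mol above the minimum at the reactant end of the path; C1-N7 is 1.75 Å long (bond order 0.66), C9-C1 is 2.00 Å long (0.39). The point at 49% of that stretch is not the path's end: its energy stands 77.6 kcal/mol above the minimum at the product end of the path. The calculation gives a reaction energy in electronic energy between the minima at the two ends of the path at B3LYP-D3(BJ)/def2-SVP in the gas phase that comes to -14.6 kcal/mol.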